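Student: When `C[CH2:4][C:5]1=[C:1](C)C1` meets `[N:6]#[C:9]N`, which bonds change, and what does the route to `[H]/N=C(/N)C1(C)C/C1=C/C` look like?

Let us read the drawings before anything else. The hydrocarbon is a ring of three carbon atoms that holds a double bond, C1-C5. C1 bears a methyl group. C5 bears an ethyl group, and C4 is the carbon of that ethyl group joined to C5; H4 is one of its hydrogens. The other molecule is a cyano group, C9 and N6, with an amino group on C9. With labels the whole change is `C[C:1]1=[C:5]([CH2:4]C)C1.N[C:9]#[N:6]>>C[C:1]1(/[C:9](N)=[N:6]\[H])C/[C:5]1=[CH:4]/C`.

In the product C1 is joined to C9, so C1-C9 forms. H4 now sits on nitrogen: N6-H4 forms and C4-H4 breaks. The ring bond C1-C5 drops to a single bond, and C5-C4 rises to a double bond that stands outside the ring. The triple bond C9-N6 drops to a double bond. At the transition state the reacting atoms form a ring of six atoms.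

What would one expect from the structures alone? The forecaster reasoned that moving the double bond out of the small ring should help the reaction along. It thought that the cyano group would be a reluctant partner, and that the amino group on C9 would make it still less willing to accept C1. The forecaster judged that these two influences would balance, and from that balance it guessed both the height of the barrier and a transition state midway along the path. The forecaster expected the carbon-carbon bond to go ahead of the hydrogen transfer, so that a single transition state would be crossed in two recognisable stages. Within the hydrogen transfer, it expected the stretching of C4-H4 to start before N6-H4 had taken shape.

Now to the calculation, and two conventions come with it. On energies, energies are given in electronic energy at B3LYP-D3(BJ)/def2-SVP in the gas phase, unless something else is named, and a barrier is counted from the complex of the two partners. On bonding, the bond orders are of Wiberg's kind, in the IAO basis.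

Begin near the reactant end and look at where C9 stands relative to C1, and where H4 stands between C4 and N6: 2% into the stretch of the path in which the bonds change, the electronic energy at B3LYP-D3(BJ)/def2-SVP in the gas phase stands at 14.0 kcal/mol above the complex of the two partners; C1-C9 is 2.68 Å long (bond order 0.03), N6-H4 is 1.93 Å long (0.05), C4-H4 is 1.10 Å long (0.85).

The next place to look is the top of the path, with the same three distances in view: 47% into that stretch the energy stands at 31.6 kcal/mol; C1-C9 is 2.19 Å long (bond order 0.32), N6-H4 is 1.40 Å long (0.37), C4-H4 is 1.29 Å long (0.49).

That top is the barrier of the step, for which the geometry's own level gives a 31.6 kcal/mol barrier in electronic energy above the complex of the two partners at B3LYP-D3(BJ)/def2-SVP in the gas phase. A second energy on the same geometries comes out as a 39.1 kcal/mol barrier in electronic energy above the complex of the two partners at ωB97M-V/def2-TZVP//B3LYP-D3(BJ)/def2-SVP in the gas phase.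

As to the height, the blind forecast of 31.0 kcal/mol for the barrier in electronic energy above the complex of the two partners at B3LYP-D3(BJ)/def2-SVP in the gas phase lies 0.6 kcal/mol under the calculated value and counts as a hit. Concerning the place of the saddle point on the path, the blind forecast that the transition state would be central holds: judged by how far the bond changes have come, the transition state is central. The forecast that the path would run in two stages does not hold: the path has a single stage. For the two bonds to H4, the forecast that C4-H4 would change before N6-H4 along the path stays open: the calculation does not settle it.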